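The forecaster thought at once of a four-membered ring falling apart in a single step. The reactant `C[C:9]1(C)[CH2:6][O:5][C@@H:4]1N` is an oxetane as drawn. O5 is bonded to C4 and to C6, and the quaternary carbon C9 closes the ring between those two carbons. C4 carries the amino group, and C9 carries two methyl groups. In the products, written `C[C:9](C)=[CH:4]N` and `[CH2:6]=[O:5]`, the ring is gone. C4-O5 breaks and C9-C6 breaks, while the ring atoms that stay joined end as the two double bonds of the fragments.

Which of the two breaking bonds would be stretched further at the saddle point? The forecaster reasoned that an evenly balanced fragmentation of this kind would be electronically disfavoured, so the two bonds should stand at very different extents of cleavage. It reasoned that the amino group on C4 could feed its lone pair toward C4 as C4-O5 stretches, while O5 would take up negative character. The forecaster expected C4-O5 therefore to be greatly lengthened at the transition state. It thought that C9-C6 would have no polar help of that sort, so that this bond should be lengthened by a smaller amount.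

How high would the climb be? The forecaster argued that opening the small ring should make the cleavage cheaper and that the amino group should make it cheaper still. It also reasoned that a strong carbon-oxygen bond would have to be broken with no catalyst, so the barrier should remain a demanding one.

Where along the path would the saddle point lie? The forecaster pictured one bond essentially gone and the other scarcely started. It pictured C4 as product-like and C9 as reactant-like, so it guessed a transition state midway along the path.

Now to the optimised structures, beginning with the carbon-carbon bond of the ring. The reacting atoms form a ring of four atoms at the saddle point. The calculation finds C9-C6 measuring 1.55 Å at the reactant end of the path and C9-C6 measuring 1.69 Å at the transition state. The forecast of 1.85 Å for C9-C6 is 0.16 Å longer than the calculated value.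

The carbon-oxygen bond next to the amino group is the second distance to settle. The computed geometries show C4-O5 measuring 1.45 Å at the reactant end of the path and C4-O5 measuring 2.39 Å at the transition state. For this length, the forecast of 2.30 Å for C4-O5 is 0.09 Å shorter than the calculated value and counts as a hit.

What does the electron count say about the two bonds? A word on terms comes before the answer: by bond order is meant the Wiberg bond order in the IAO basis, by charge the IAO charge, at B3LYP-D3(BJ)/def2-SVP. At the saddle point the analysis has C9-C6 with a bond order of 0.71 at the transition state and C4-O5 with a bond order of 0.19. The two ring bonds that survive in the fragments appear as C9-C4 with a bond order of 1.09 and C6-O5 with a bond order of 1.28. The oxygen atom carries -0.45 e on O5 at the reactant end of the path and -0.69 e on O5 at the transition state.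

How far has each breaking bond come? In the calculation C9-C6 has covered 28% of the way to its product bond order, whereas C4-O5 has covered 81% of the way to its product bond order. Along the whole route along the path the bonds change in one stage, and along the path C9-C6 lags behind C4-O5. Over both bonds, on average the two breaking bonds stand at 54% of their change in bond order at the transition state. As to the place of the saddle point, the blind forecast that the transition state would be central holds: the saddle point is central.

What remains is the energy. One convention applies: unless something else is named, an energy here is an electronic energy at ωB97M-V/def2-TZVP on geometries from B3LYP-D3(BJ)/def2-SVP in the gas phase, and a barrier is counted from the minimum at the reactant end of the path. The fragments and the oxetane are separated by a reaction energy of 14.2 kcal/mol in electronic energy between the minima at the two ends of the path at ωB97M-V/def2-TZVP//B3LYP-D3(BJ)/def2-SVP in the gas phase. The climb to the saddle point comes out as a 47.4 kcal/mol barrier in electronic energy above the minimum at the reactant end of the path at ωB97M-V/def2-TZVP//B3LYP-D3(BJ)/def2-SVP in the gas phase. The blind forecast of 45.0 kcal/mol for the barrier in electronic energy above the minimum at the reactant end of the path at ωB97M-V/def2-TZVP//B3LYP-D3(BJ)/def2-SVP in the gas phase lies 2.4 kcal/mol under the calculated value.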